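How high is the barrier for this step? Here is the step, drawn from start to end: `[Pd+:6]([c:4]1oc([C@H](C)Oc2ccc(c(C(=O)N)c2F)F)nc1-c1ccc(C(F)(F)F)cc1)(<-[OH:1][B-:2](O)([c:3]1sccc1)O)<-[P:5](C(C)C)(C(C)C)C(C)C>>[Pd:6]([c:3]1cccs1)(<-[OH:1][B:2](O)O)([c:4]1c(nc(o1)[C@H](C)Oc1c(c(C(=O)N)c(F)cc1)F)-c1ccc(cc1)C(F)(F)F)<-[P:5](C(C)C)(C(C)C)C(C)C`. What happens here is an aryl transfer from boron to palladium (a transmetalation). Pd6 holds the oxazole carbon C4, the oxygen O1 and the phosphorus P5. P5 belongs to triisopropylphosphine. B2 holds O1 and further hydroxyl groups, and O1 is the link between the metal and boron. At the start C3 is bound to B2 and already reaches the fourth site on Pd6. Pd6-C3 forms and C3-B2 breaks. The oxazole ring also carries a phenyl ring with a trifluoromethyl group and a side chain that ends in a difluorinated benzamide. The source of the energies and structures is a neural network potential, OrbMol v2.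

The forecaster, working blind from the drawing, saw a cationic palladium with a vacant-like site opposite P5 that the electron-rich thienyl carbon C3 already touched. It took the ring of palladium, oxygen, boron and carbon, tethered through O1, as preorganised, and read the step as an electrophilic attack by palladium at C3, with the boron-carbon bond as the electron source. It judged thienyl a good migrating group, its ring stabilising the charge developing at the ipso carbon, and it saw anionic boron as holding that bond weakly while gaining a neutral, planar product. Charge neutralisation in the gas phase led it to call the step clearly downhill, with a small barrier and an early to intermediate saddle. Some costs pushed the barrier up a little, as boron had to flatten and the O1 link sat loosely opposite the strongly donating C4. The phosphine crowded the site, but C3 lay opposite it and the flat thienyl ring fitted easily. At the saddle it pictured Pd6-C3 contracted to just above its final value, C3-B2 stretched, and the thienyl ring bridging palladium and boron.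

Now for what the calculation gave. The potential imitates ωB97M-V in def2-TZVPD. Start with the geometry at the top of the path. At the transition state C3 stands opposite P5, and O1 opposite C4. Pd6-C3 comes to 2.13 Å in the transition state, against 2.30 Å before the step and 2.04 Å after the step. C3-B2 goes from 1.65 Å before the step to 1.96 Å in the transition state. Boron and its tether come next. At the transition state the total of the angles between the oxygens at B2 comes to 343°; it is 331° before the step and 360° after the step. Before the step B2-O1 is 1.55 Å, at the transition state 1.47 Å, after the step 1.40 Å. Pd6-O1 moves from 2.11 Å before the step to 2.16 Å in the transition state. Then the remaining bonds at the metal. Pd6-C4 moves from 1.96 Å through 1.95 Å at the saddle to 1.95 Å. At the saddle point Pd6-P5 is 2.34 Å; it is 2.27 Å before the step and 2.40 Å after the step. The forecast geometry now gets its verdict. On the forming bond at the saddle point the forecaster said 2.21 Å, which is 0.08 Å too long. For the breaking bond at the saddle point the forecast came to 1.90 Å, 0.06 Å too short.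

Energies come last. Barriers start from the first minimum, as gas-phase electronic energy. The profile contains a climb of 11.6 kcal/mol to the saddle point. The path began from one initial conformer. The end minus the start comes to 0.1 kcal/mol, and the two count as level. At this level of theory, and from this starting minimum, the forecast of a clearly downhill step did not hold. For the barrier the forecast was 8.5 kcal/mol, 3.1 kcal/mol too low. Just this step of the cycle was computed.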